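Start with the groups you can read off the drawing, `CC(C)(C)/[N:3]=[CH:7]/[CH:8]=[N+:1]=[N-:2]>>CC(C)(C)[n:3]1[cH:7][cH:8][n:1][n:2]1`. What sits at the reacting atoms? N3 carries a tert-butyl group, and C7 and C8 carry one hydrogen each. As drawn, from left to right, this step is a ring closure of an alpha-diazoimine to a 1,2,3-triazole. How are the atoms linked? N3 is joined to C7 by a double bond and C7 to C8 by a single bond. C8 bears the diazo unit, whose middle atom N1 is formally positive and whose end atom N2 is formally negative. Which bond is new? N3-N2 forms. C7-C8 rises to a double bond, and N3-C7 and C8-N1 each drop to a single bond. The product has a five-membered ring of three nitrogens and two carbons; N3 now bears N2 as a neighbour, and N1 and N2 carry no formal charge.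

Barriers from the reactant at its lowest located minimum, in electronic energy, in the gas phase, on geometries optimised at B3LYP-D3(BJ)/def2-SVP. This step's barrier is 10.9 kcal/mol at M06-2X/def2-TZVP and 8.5 kcal/mol at ωB97M-V/def2-TZVP: it moves by -2.4 kcal/mol. The 92 steps of its class computed alike show -2.4 kcal/mol in the median for that change, eight of ten between -3.0 kcal/mol and -2.0 kcal/mol: this step lies inside that span. The barrier at ωB97M-V/def2-TZVP of a next step computed alike is estimated by its barrier at M06-2X/def2-TZVP with the class's median added, give or take 0.6 kcal/mol: eight of ten or more of the steps counted came within the allowance. The bare distance between this step's two barriers is 2.4 kcal/mol; after the median is added the sum, 8.5 kcal/mol, stands 0.0 kcal/mol away, within the allowance. This step is one of the 92 steps counted.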